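`[CH2:4]=[N+:1]=[N-:3].C[C:9](C)=[CH:7]C=O>>C[C:9]1(C)[CH2:4][N:1]=[N:3][C@@H:7]1C=O`

`[CH2:4]=[N+:1]=[N-:3].CC(=O)O[CH:7]=[C:9](C)C>>CC(=O)O[C@@H:7]1[N:3]=[N:1][CH2:4][C:9]1(C)C`

As drawn, from left to right, either reaction is a 1,3-dipolar cycloaddition of a diazo compound to an alkene.

The single change between the two structures is the group on C7: the formyl member carries a formyl group there, bonded through its carbon, and the acetoxy member carries an acetoxy group, bonded through its ester oxygen. Each member starts from diazomethane, a chain of three atoms in which the methylene carbon C4 is bonded to N1, which bears a positive formal charge, and N1 is bonded to the terminal N3, which bears a negative formal charge. The other molecule in each member is an alkene with the double bond C9-C7; C9 bears two methyl groups, and C7 bears one hydrogen and the changed group. In both reactions two bonds form, C4-C9 and N3-C7. C4-N1 drops to a single bond, and C9-C7 drops to a single bond. The changed group therefore stands on a reacting atom: C7 gains the new bond to N3. Each product is a five-membered ring of C4, N1, N3, C7 and C9, with a double bond between N1 and N3, the two methyl groups on C9, and the formyl or acetoxy group on C7, which is now a stereocentre.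

Both kinds of energy rest on the geometries computed at B3LYP-D3(BJ)/def2-SVP, and the harmonic frequencies are computed there too; no lower barrier is named where the two lie within 1.0 kcal/mol; a barrier means, for both members, the height above the separated molecules; the level B3LYP-D3(BJ)/def2-SVP and the gas phase hold for every barrier here; a free energy here means 298.15 K and an ideal gas at 1 atm for every molecule; the free energy, unlike the electronic energy, counts that two separate molecules give up free motion to reach one saddle point.

The formyl member comes to a barrier of 10.4 kcal/mol in electronic energy, the acetoxy member to one of 17.5 kcal/mol; between the two lies a gap of 7.1 kcal/mol, the formyl member being the lower.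

The formyl member's barrier stands at 24.6 kcal/mol and the acetoxy member's at 31.4 kcal/mol in free energy; the formyl member's is the lower by 6.8 kcal/mol.

The barriers move by +14.2 kcal/mol for the formyl member and by +13.9 kcal/mol for the acetoxy member between electronic energy and free energy; the gap, the acetoxy member's barrier less the formyl member's, goes from +7.1 kcal/mol to +6.8 kcal/mol: a move of 0.3 kcal/mol.

Taking the counted pairs of the class together, 122 pairs of 139 reactions, a gap moves by 0.5 kcal/mol in the median where a barrier moves by 13.7 kcal/mol (sizes alone), and by 1.0 kcal/mol or less in eight pairs of ten; where the gap is called in electronic energy, in 102 pairs, the order holds in free energy in 99, turns in none and is too close to call in 3; the count holds this pair too.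

Should a further pair of this class come up, carry the gap over from electronic energy to free energy unchanged and allow 1.0 kcal/mol, which covers eight cases of ten; against a gap's 0.5 kcal/mol, a barrier's own median move is 13.7 kcal/mol: twice as much or more; these numbers leave aside how near the harmonic treatment comes to the truth.

Here the gap moves by 0.3 kcal/mol and so lies within the 1.0 kcal/mol that eight of ten keep; and the order stands: the lower barrier is the formyl member's in electronic energy and in free energy.

How often such an estimate holds was counted on some computed cases of the class; for further cases it may hold less often.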